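The bonds to make and break can be read, atom by atom, from the labelled reaction: `C=[C:6]([OH:1])[NH:5][C:2](=C)O>>C=[C:2](O)[OH:1].C=[C:6]=[NH:5]`. The class of this step gathers steps that start from one molecule, drawn from two public data sets and recomputed at one level, in each of which, as here, a carbon-oxygen bond forms, a carbon-nitrogen bond breaks, a carbon-oxygen bond breaks and a carbon-nitrogen single bond becomes a double bond. In the steps of one class the same bonds change and the same ones share an atom; the members have at most 10 non-hydrogen atoms.

C2-O1 has to be made, and N5-C2 and C6-O1 have to be broken. The starting molecule is one open chain with N5 at its centre. N5 carries one hydrogen and is joined to C6 and to C2 by single bonds. C6 carries the hydroxyl group of O1 and a double bond to a methylene end. C2 carries a second hydroxyl group and a double bond to a methylene end of its own. As drawn, the two halves on either side of N5 bear the same groups. O1 stands three bonds away from C2, along the path through C6 and N5. At the saddle point the reacting atoms O1, C6, N5 and C2 form a ring of four atoms. The step gives two molecules. In one, the new bond is C2-O1, and C2 now bears two hydroxyl groups beside its methylene end. In the other, N5-C6 rises to a double bond, and C6 now bears double bonds to N5 and to its methylene carbon.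

The two barriers told here count from the minimum at the reactant end of the path; in this class one molecule passes through the saddle point; all at B3LYP-D3(BJ)/def2-SVP in the gas phase, the geometries and harmonic frequencies too. Zero-point energy is what a molecule's vibrations keep at absolute zero; a barrier takes in its change from starting point to saddle point. A correction of -3.3 kcal/mol leads from this step's barrier of 87.5 kcal/mol in electronic energy to 84.2 kcal/mol with zero-point energy. Counted over 134 of the class's steps, the correction has a median of -3.2 kcal/mol; the middle four fifths reach from -4.0 kcal/mol to -2.3 kcal/mol; the step told here lies inside that range. An estimate for a further step of the class: its electronic barrier with 3.2 kcal/mol taken off, give or take 0.9 kcal/mol; at least four counted steps in five bear that out. On this step the rule predicts 84.3 kcal/mol, the calculation finds 84.2 kcal/mol, 0.1 kcal/mol away, inside the margin.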